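At the reactant end of the path, before any bond has started to change, two separate molecules stand with their bonding as drawn. The change that leads from them to a ring is `CC(=O)[N-:4][N+:5](C)=[CH2:7].C[CH:8]=[CH2:9]>>CC(=O)[N:4]1[N:5](C)[CH2:7][CH2:9][C@@H:8]1C`. The step drawn here, read from left to right, is a 1,3-dipolar cycloaddition of an azomethine imine to an alkene.

One molecule, `[CH2:7]=[N+:5](C)[N-:4]C(C)=O`, is the azomethine imine. Its reacting chain has three atoms: N4, N5 and C7. N4 carries the formal negative charge and bears an acetyl group, whose carbonyl carbon is bonded directly to this nitrogen. N5 carries the formal positive charge and bears a methyl group. C7 is a methylene end with two hydrogens and no other substituent, and it is joined to N5 by a double bond. The other molecule, `[CH2:9]=[CH:8]C`, is propene, the alkene of the class. Its two reacting atoms are C8 and C9. C8 bears a methyl group and one hydrogen, while C9 is a methylene end with two hydrogens.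

Two bonds form in this step. C7-C9 is a new bond, and it joins the methylene end of the azomethine imine to the methylene end of the alkene. N4-C8 is the other new bond, and it joins the acylated nitrogen to the methyl-bearing carbon of the alkene. C7-N5 drops to a single bond. C9-C8 drops to a single bond as well. The nitrogen-nitrogen bond is drawn single on both sides of the arrow.

The product, `CC(=O)[N:4]1[C@@H:8](C)[CH2:9][CH2:7][N:5]1C`, contains a ring of five atoms, running N4, N5, C7, C9, C8 and back to N4. N4 keeps its acetyl group and N5 keeps its methyl group, and neither nitrogen carries a formal charge in the product. C7 and C9 are now ring methylene groups. C8 keeps its methyl group and is drawn as a stereocentre, bonded to N4 and C9 within the ring.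

The saddle point on the path between these two ends has the endo shape. How far have the two forming bonds come at that saddle point, and where does this place the step among others of its class?

A bond's progress is the share made of its change in Wiberg bond order from end to end of the path; the energies, electronic, in the gas phase, at B3LYP-D3(BJ)/def2-SVP, count from the complex of the two partners. 9.4 kcal/mol is the barrier, -40.5 kcal/mol the reaction energy. The saddle point has C7-C9 at 2.21 Å (bond order 0.36) and N4-C8 at 2.34 Å (bond order 0.25). 31%: so far, on the mean, the two forming bonds have come at the saddle point; over 120 steps of the class, computed alike, the median is 31%, and the middle eight tenths run from 27% to 34%: this step lies inside that span. Of these steps the half with a reaction energy of -37.5 kcal/mol or under has its saddle points at a median of 31%, the other half at 32%: within a point of each other: in this class the two halves do not part; this step is of the more downhill half. Beside two other classes computed alike, from the most downhill on, each with its median reaction energy and the median of how far the bonds have come at its saddle points: this step's own class, 120 steps: -37.5 kcal/mol, 31%; 657 steps of the kind a 1,3-dipolar cycloaddition of a diazo compound to an alkene: -23.3 kcal/mol, 34%; 509 steps of the kind a Cope rearrangement: -2.0 kcal/mol, 49%. On a next step of this step's class allow for 4 points to either side of the class's median: eight of ten or more of its steps lie within that. At the more reliable ωB97M-V/def2-TZVP the median reaction energy for the 1,3-dipolar cycloaddition of a diazo compound to an alkene would be about -31 kcal/mol in place of -23.3 kcal/mol.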